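The step as drawn is `CCC1=[C:4](C(=O)OC)[C@H:3]2[N:8]=[N:7][C@:2]1(C)[N:9]=[N:10]2>>CCc1[c:2](C)[n:7][n:8][cH:3][c:4]1C(=O)OC.[N:10]#[N:9]`. As drawn, from left to right, this step is a retro-Diels-Alder loss of dinitrogen from the bicyclic adduct of an azine and an alkyne.

C2 and C3 are the two bridgeheads of the adduct, and three bridges of two atoms each join them. C2 carries a methyl group and C3 a hydrogen atom. One bridge is the nitrogen pair N7 and N8, with N7 on C2 and N8 on C3. Another is the nitrogen pair N9 and N10, with N9 on C2 and N10 on C3. The remaining bridge runs from C3 through C4, which bears the methyl ester group, to a ring carbon that bears the ethyl group and is double-bonded to C4. Both bridgeheads are drawn as stereocentres, and neither is one on the product side.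

That side holds two molecules. One is dinitrogen. The other is a six-membered ring of four carbons and two adjacent nitrogens, with the methyl, ethyl and ester groups on three neighbouring ring carbons and a hydrogen on the fourth.

C2-N9 and N10-C3 break, and no bond appears between atoms that are unbonded in the adduct. N9-N10, double in the adduct, is the triple bond of dinitrogen. The product's ring is drawn with all six ring bonds on one footing, so C2-N7, C3-N8 and C3-C4, single in the adduct, gain double-bond character, while N8-N7, double in the adduct, gives some of it up.

The two reaction energies told here are taken between the separate, relaxed molecules of the two sides, as the product side's energy less the reactant side's; in this class one molecule becomes two; geometries, harmonic frequencies and energies are all computed at B3LYP-D3(BJ)/def2-SVP in the gas phase; 298.15 K, every species an ideal gas at 1 atm. This step's reaction energy is -55.0 kcal/mol in electronic energy and -68.3 kcal/mol in free energy: a correction of -13.3 kcal/mol. One molecule ends as two, so vibration has turned into free motion: the entropy term alone comes to -12.4 kcal/mol; zero-point energy and thermal enthalpy make up the other -0.9 kcal/mol of the correction. Over all 8,144 computed steps in which one molecule becomes two, whatever their class, none larger than 24 non-hydrogen atoms, the median of the corrections is -15.1 kcal/mol and four in five fall between -17.1 kcal/mol and -13.3 kcal/mol; for a similar step of a class not counted here: take 15.1 kcal/mol off its electronic reaction energy; margin 2.0 kcal/mol. That margin comes from the steps counted, most of which lose a small molecule, and does not hold for every class: many steps that split a molecule take off about 18 kcal/mol. Set apart as this class, 44 counted steps show a median correction of -13.4 kcal/mol, with -14.2 kcal/mol to -13.1 kcal/mol for four in five; this step's own correction lies inside that range. With the class known, take 13.4 kcal/mol off a further step's electronic reaction energy to get the one in free energy, with a margin of 0.8 kcal/mol (how far that range reaches from its median); it is the correction's spread that the margin measures: how accurate the reaction energy is at this level is another matter. Worked on this step, the rule by the count of molecules gives -70.1 kcal/mol; computed: -68.3 kcal/mol; 1.8 kcal/mol apart, inside the count's margin of 2.0 kcal/mol. The class's rule yields -55.0 kcal/mol less 13.4 kcal/mol, that is -68.4 kcal/mol, and leaves 0.1 kcal/mol to the computed -68.3 kcal/mol: inside the class's margin of 0.8 kcal/mol; on this step the class's rule is the closer of the two.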